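`FC(F)[CH2:3][OH:5].C[C:1](C)=[N:2]c1ccncc1`

H3-C1 and H5-N2 are the bonds to be made, and H3-C3 and O5-H5 the bonds to be broken, in `FC(F)[CH2:3][OH:5].C[C:1](C)=[N:2]c1ccncc1>>FC(F)[CH:3]=[O:5].C[CH:1](C)[NH:2]c1ccncc1`. As drawn, from left to right, this step is an uncatalysed transfer of two hydrogens from an alcohol to an imine. The alcohol on the left is `[OH:5][CH2:3]C(F)F`, a two-carbon chain. Its C3 carries the hydroxyl oxygen O5, the hydrogen H3, a second hydrogen and a difluoromethyl group, whose carbon holds two fluorines and one hydrogen. O5 holds H5 as its one hydrogen. The imine on the left is `C[C:1](C)=[N:2]c1ccncc1`. Its C1 bears two methyl groups and is doubly bonded to N2, and N2 carries a six-membered pyridine ring, attached through the ring carbon opposite the ring nitrogen. Neither C1 nor N2 bears a hydrogen on this side. On the right stands the aldehyde `[O:5]=[CH:3]C(F)F`, in which C3-O5 rises to a double bond. C3 there bears one hydrogen and the difluoromethyl group, and O5 is bonded to C3 alone. The second product is the amine `C[CH:1](C)[NH:2]c1ccncc1`, in which C1-N2 drops to a single bond. C1 there holds the former H3, two methyl groups and N2, as the central carbon of an isopropyl group. N2 holds the former H5, C1 and the pyridine ring. H3 passes from carbon to carbon, and H5 passes from oxygen to nitrogen, each from the alcohol to the imine. The comparison is of electronic energies in the gas phase; one set of geometries, optimised at B3LYP-D3(BJ)/def2-SVP, serves both levels; reaction energies are differences between the separate, relaxed molecules of the two sides. For this step the calculation gives a reaction energy of -0.2 kcal/mol at B3LYP-D3(BJ)/def2-SVP and of 1.9 kcal/mol at ωB97M-V/def2-TZVP; that is a shift of +2.1 kcal/mol; the two levels give the reaction energy opposite signs. Among the 188 steps counted for this class, shifts run from +0.2 kcal/mol to +2.8 kcal/mol in eight cases of ten, with a median of +1.7 kcal/mol; this step, one of those counted, lies inside that span. For a further step in this class, add 1.7 kcal/mol to its reaction energy at B3LYP-D3(BJ)/def2-SVP to estimate the one at ωB97M-V/def2-TZVP, usually to within 1.5 kcal/mol, that span's farthest reach from its median; that margin is on the change of level alone; a margin of more than half the median (1.5 kcal/mol on 1.7 kcal/mol) leaves the sign of the shift settled in eight cases of ten and its size open between +0.2 kcal/mol and +2.8 kcal/mol: what carries over is which way, not how far. For this step the rule yields -0.2 kcal/mol plus 1.7 kcal/mol, that is 1.5 kcal/mol; at ωB97M-V/def2-TZVP the calculation gives 1.9 kcal/mol; the difference, 0.4 kcal/mol, is inside the margin; if the 1.7 kcal/mol is left out, the gap comes to 2.1 kcal/mol.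

How often such an estimate holds was counted on some computed cases of the class; for further cases it may hold less often.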